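Question: for the step `CO[C@H:5]1[C:8](=O)[CH:2]=[C:7]1c1cccc([N+](=O)[O-])c1>>CO/[CH:5]=[C:7](\c1cccc([N+](=O)[O-])c1)[CH:2]=[C:8]=O`, how high is the barrier, and what does the transition state look like?

The forecaster reasoned that the groups at the two ends would matter. The step drawn here, read from left to right, is an electrocyclic ring opening of a cyclobutenone to a vinylketene.

The structures show where those groups stand. The reactant holds a four-membered ring. Its ring atoms are the saturated carbon C5, the carbonyl carbon C8 and the two alkene carbons C2 and C7. C5 bears a methoxy group and one hydrogen, and C7 bears a nitrophenyl group. C8-C5 breaks. In the drawn product C7-C5 rises to a double bond, C2-C7 drops to a single bond and C8-C2 rises to a double bond, so C2 and C8 stand in the ketene unit, with the oxygen on C8.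

The forecaster reasoned that partial positive character would develop at C5 as the bond stretched. It expected the methoxy group to stabilise that character. It also thought this group would push electron density into the forming diene. The forecaster concluded that the barrier should be reduced by this donor compared with an unsubstituted cyclobutenone. The aryl group on C7 should extend the conjugation of the new diene. The forecaster assumed that the nitro group would make this aryl group a weaker donor, and it expected only a small stabilisation of the transition state from that side. For the geometry, the breaking bond should be stretched past a single bond yet still short of separation. The forecaster reasoned that the reorganisation of the pi electrons would be roughly midway at that point, and it expected a central transition state.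

The breaking bond is the place to start on the calculation. The optimised structures have C8-C5 measuring 1.57 Å at the reactant end of the path and C8-C5 measuring 2.08 Å at the transition state. The forecast of 2.10 Å for C8-C5 is 0.02 Å longer than the calculated value and counts as a hit.

Bond orders give the next view of the same saddle point, and charges are IAO charges and bond orders are Wiberg bond orders in the IAO basis, at B3LYP-D3(BJ)/def2-SVP. The calculation has a bond order of 0.41 for C8-C5 at the transition state, and C8-C5 has made 56% of its change in bond order. Around the ring, the computed structure shows a bond order of 1.34 for C8-C2, a bond order of 1.25 for C7-C5 and a bond order of 1.35 for C2-C7. Along the path the bonds change in one stage. The blind forecast that the transition state would be central holds: this is a central transition state.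

The energies remain to be settled. Unless something else is named, an energy here is a free energy (harmonic, 1 atm) at ωB97M-V/def2-TZVP on geometries from B3LYP-D3(BJ)/def2-SVP in the gas phase, and a barrier is counted from the reactant at its lowest located minimum. For the whole step the calculation gives a reaction energy in free energy (harmonic, 1 atm) between the separate, relaxed molecules of the two sides at ωB97M-V/def2-TZVP//B3LYP-D3(BJ)/def2-SVP in the gas phase that comes to -2.4 kcal/mol.

Continuum media are the next thing to try on the saddle point. Going from the gas phase to a conductor-like polarizable continuum model of acetonitrile at B3LYP-D3(BJ)/def2-SVP, in electronic energy, moves the barrier, counted from the reactant at its lowest located minimum, by 0.8 kcal/mol, which counts as about the same, and going from the gas phase to the SMD (solvation model based on density) continuum model of acetonitrile at B3LYP-D3(BJ)/def2-SVP, in electronic energy, raises the barrier, counted from the reactant at its lowest located minimum, by 1.1 kcal/mol. For the second medium, going from the gas phase to a conductor-like polarizable continuum model of toluene at B3LYP-D3(BJ)/def2-SVP, in electronic energy, moves the barrier, counted from the reactant at its lowest located minimum, by 0.5 kcal/mol, which counts as about the same, and going from the gas phase to the SMD (solvation model based on density) continuum model of toluene at B3LYP-D3(BJ)/def2-SVP, in electronic energy, moves the barrier, counted from the reactant at its lowest located minimum, by 0.8 kcal/mol, which counts as about the same.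

The height of the barrier itself is the final part of the answer, and the density functional can be varied on fixed structures. In the calculation, with the saddle point and the minima on both sides kept as optimised at B3LYP-D3(BJ)/def2-SVP, the barrier in free energy (harmonic, 1 atm) above the reactant at its lowest located minimum in the gas phase comes to 19.2 kcal/mol at B3LYP-D3(BJ)/def2-SVP, 20.0 kcal/mol at B3LYP/6-31G(d), 18.0 kcal/mol at B3LYP-D3(BJ)/def2-TZVP, 20.4 kcal/mol at PBE0-D3(BJ)/def2-TZVP and 23.0 kcal/mol at ωB97M-V/def2-TZVP. The blind forecast of 27.0 kcal/mol for the barrier in free energy (harmonic, 1 atm) above the reactant at its lowest located minimum at ωB97M-V/def2-TZVP//B3LYP-D3(BJ)/def2-SVP in the gas phase lies 4.0 kcal/mol over the calculated value.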